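Question: for the transfer of an oxygen atom from `CC(=O)OO` to `C=C(C)C1CC1`, say which bonds change, in what sequence, where the transition state lies and what the barrier is.

Start with the structures as drawn. In `C[C:2](C1CC1)=[CH2:6]` the alkene carbon C2 carries a methyl group and a cyclopropyl ring, while C6 is an unsubstituted methylene end. In `C[C:4](=[O:7])[O:1][OH:8]` the carbonyl carbon C4 carries a methyl group, the carbonyl oxygen O7 and the oxygen O1. O1 is joined to the outer oxygen O8, and O8 bears the hydrogen H8. The products are the epoxide `C[C@@:2]1(C2CC2)[CH2:6][O:8]1` and `C[C:4](=[O:1])[OH:7]`. To get there, C6-O8 forms and C2-O8 forms, which closes a three-membered ring. The bond O8-O1 breaks. The hydrogen changes its oxygen: O8-H8 breaks and H8-O7 forms. In the alkene, C6-C2 drops to a single bond, and in the peracid, C4-O7 drops to a single bond while C4-O1 rises to a double bond.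

From the structures alone a forecaster reasoned as follows. It thought that the methyl and cyclopropyl groups on C2 would push electron density into the double bond, so that attack on O8 should be easier than for a plain terminal alkene. The barrier guessed for this peracid without solvent was lowered slightly on that account. The forecaster pictured the alkene feeding electrons into the antibonding orbital of the oxygen-oxygen bond, so that this bond should stretch while the proton stays where it is. The proton shift was expected to finish only once the carbon-oxygen bonds were largely made and O1 had taken up charge. The forecaster judged that bond making would be advanced while the proton had not moved, and that the saddle point should therefore be central. The forecaster assumed a single saddle, with no intermediate expected on the way to the products.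

Now follow the path. Two conventions apply: what follows is electronic energy at B3LYP-D3(BJ)/def2-SVP in the gas phase wherever nothing else is named, with each barrier counted from the complex of the two partners, and bond orders are Wiberg bond orders in the IAO basis. Near the reactant end, look at how far O8 stands from the two alkene carbons and at where H8 sits between its two oxygens: at 5% of the stretch of the path in which the bonds change the electronic energy at B3LYP-D3(BJ)/def2-SVP in the gas phase is 9.5 kcal/mol above the complex of the two partners, with C6-O8 at 2.35 Å (bond order 0.08), C2-O8 at 2.50 Å (0.05), H8-O7 at 1.72 Å (0.11), O8-H8 at 0.99 Å (0.75), O8-O1 at 1.52 Å (0.87).

The next thing to look at is the oxygen-oxygen distance, set beside the two bonds to hydrogen, at the top of the profile. As to its place, the transition state lies at 36% of the stretch of the path in which the bonds change. There, at 36% of the stretch of the path in which the bonds change the electronic energy at B3LYP-D3(BJ)/def2-SVP in the gas phase is 16.7 kcal/mol above the complex of the two partners, with C6-O8 at 2.01 Å (bond order 0.35), C2-O8 at 2.23 Å (0.21), H8-O7 at 1.63 Å (0.15), O8-H8 at 1.01 Å (0.71), O8-O1 at 1.84 Å (0.51). For the proton, O8-O1 is further along than O8-H8 at the transition state, and at the transition state, H8-O7 is less advanced than C6-O8. On the position of the saddle point, the blind forecast that the transition state would be central does not hold: judged by how far the bond changes have come, the transition state is early.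

How do the bond changes follow one another over the whole path? For the cleavage of the peroxide, O8-O1 reaches half of its change at 38% of the stretch of the path in which the bonds change. For the arriving proton, H8-O7 reaches half of its change at 81% of that stretch. As for the two bonds to hydrogen, along the path H8-O7 and O8-H8 change together. Concerning the sequence, the blind forecast that O8-O1 would change before H8-O7 along the path holds: along the path O8-O1 changes before H8-O7. The forecast that the path would run in one stage holds: the path runs in one stage.

What remains is the height. The top of the path corresponds to a 16.7 kcal/mol barrier in electronic energy above the complex of the two partners at B3LYP-D3(BJ)/def2-SVP in the gas phase. A single-point energy on the same geometries yields a 25.8 kcal/mol barrier in electronic energy above the complex of the two partners at ωB97M-V/def2-TZVP//B3LYP-D3(BJ)/def2-SVP in the gas phase. For the height at the level of the geometry, the blind forecast of 16.0 kcal/mol for the barrier in electronic energy above the complex of the two partners at B3LYP-D3(BJ)/def2-SVP in the gas phase lies 0.7 kcal/mol under the calculated value and counts as a hit.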